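`Br[C:9]([CH:2]=[CH2:8])=[CH2:5].c1cncc(C[CH:4]=[O:1])c1`

As drawn, both dienes carry a halogen on C9 and a methylene end at each of C5 and C8, and both meet the same aldehyde, `[O:1]=[CH:4]Cc1cccnc1`, whose carbonyl joins C4 to O1 and whose pyridylmethyl group stands on C4. The bromo member starts from `C=CC(=C)Br` and the fluoro member from `C=CC(=C)F`. For the bromo member the reaction is `Br[C:9]([CH:2]=[CH2:8])=[CH2:5].c1cncc(C[CH:4]=[O:1])c1>>Br[C:9]1=[CH:2][CH2:8][C@@H:4](Cc2cccnc2)[O:1][CH2:5]1`. Two bonds form, C8-C4 and C5-O1, and a ring of six atoms closes. Within that ring C2-C9 rises to a double bond, while C8-C2, C9-C5 and C4-O1 each drops to a single bond. The one change between the members is the group on C9. That atom takes no new bond of its own, but it stands next to C5, which gains the bond to O1. Each member is followed through its exo transition state, where the reacting atoms form a ring of six atoms.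

The forecaster reasoned that the halogen would act electronically through one bond. The forecaster reasoned that the aldehyde would be the electron-poor partner and that the filled orbital of the diene would drive the reaction. It reasoned that fluorine would lower that orbital through strong withdrawal. Bromine was expected to leave the diene richer in electrons and easier to distort. It argued that a carbon beside fluorine would be a poorer partner for the polar bond to oxygen than one beside bromine. The forecaster concluded that the bromo diene should have the lower barrier, and it judged that each effect would be modest.

Energies are given in electronic energy at ωB97M-V/def2-TZVP//B3LYP-D3(BJ)/def2-SVP in the gas phase and a barrier is counted from the separated molecules, unless something else is named. The blind forecast that the bromo member would have the lower barrier holds: the barrier in electronic energy above the separated molecules at ωB97M-V/def2-TZVP//B3LYP-D3(BJ)/def2-SVP in the gas phase for the bromo member, 25.5 kcal/mol, is lower than that for the fluoro member, 27.8 kcal/mol. On the size of the gap, the blind forecast of 1.2 kcal/mol for the gap by which the bromo member would lie below the other, both barriers taken in electronic energy above the separated molecules at ωB97M-V/def2-TZVP//B3LYP-D3(BJ)/def2-SVP in the gas phase, came out 1.1 kcal/mol too small, which counts as a hit. Side by side, the barrier in electronic energy above the separated molecules at ωB97M-V/def2-TZVP//B3LYP-D3(BJ)/def2-SVP in the gas phase of the fluoro member lies 2.3 kcal/mol above that of the bromo member.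

The atom to look at in the optimised saddle points is the halogen's neighbour C5, and with it the second new bond. The two structures have lengths of 2.06 Å for C8-C4 and 2.02 Å for C5-O1 at the transition state of the bromo member and lengths of 2.02 Å for C8-C4 and 2.05 Å for C5-O1 at the transition state of the fluoro member. The bond orders are of Wiberg's kind, in the IAO basis, at B3LYP-D3(BJ)/def2-SVP. The two members are about the same in the C5-O1 distance, the share of its change in bond order that C8-C4 has made and the share of its change in bond order that C5-O1 has made, all at the transition state. At the other forming bond, C8-C4 at the transition state of the bromo member, 2.06 Å, is longer than that bond at the transition state of the fluoro member, 2.02 Å. As for position along the path, the transition state is central in both members.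

Where the step ends, the reaction energy in electronic energy between the separate, relaxed molecules of the two sides at ωB97M-V/def2-TZVP//B3LYP-D3(BJ)/def2-SVP in the gas phase for the fluoro member, -27.4 kcal/mol, is higher than that for the bromo member, -29.9 kcal/mol. For comparison, the barrier in electronic energy above the separated molecules at B3LYP-D3(BJ)/def2-SVP in the gas phase for the bromo member, 19.5 kcal/mol, is lower than that for the fluoro member, 21.8 kcal/mol.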